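The forecaster's first thought would be for the silyl group in this step: `c1coc([C:5]2=[CH:6][CH:2]=[CH:9][C@H:7]2[SiH3:3])n1>>c1coc([C@@:5]2([SiH3:3])[CH:7]=[CH:9][CH:2]=[CH:6]2)n1`. The five-membered carbon ring carries Si3 on the saturated carbon C7 and the oxazole ring on its neighbour C5. In the reactant C5 is double-bonded to C6, and C2 is double-bonded to C9. Si3-C7 breaks and Si3-C5 forms. C7-C9 and C6-C2 each rise to a double bond, while C5-C6 and C2-C9 each drop to a single bond. The step drawn here, read from left to right, is a [1,5]-sigmatropic shift of a silyl group around a cyclopentadiene ring.

What should the saddle point look like? The forecaster pictured silicon staying on one face of the ring during its move from C7 to C5. It expected silicon to be bonded to both carbons at once at the saddle point. It judged silicon large and soft enough to tolerate such bonding.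

What should the oxazole ring do to this? The forecaster reasoned that C5 would lose its conjugation with that ring on becoming a quaternary carbon. It expected the ring to win back part of that loss by stabilising the delocalized ring carbons at the saddle point. The barrier should therefore stand somewhat above that of the unsubstituted parent shift. The forecaster expected Si3-C5 to be slightly shorter than Si3-C7, with both longer than a normal silicon-carbon single bond. The transition state should be central.

How long are the two bonds in the calculation? The path sets out from an Si3-C7 distance of 1.93 Å at the reactant end of the path and arrives at an Si3-C5 distance of 1.95 Å at the product end of the path. The path has a single stage, and its saddle point has a single imaginary frequency of 330i cm-1. The optimised structure there has an Si3-C5 distance of 2.15 Å at the transition state. The forecast of 2.25 Å for Si3-C5 is 0.10 Å longer than the calculated value and counts as a hit. For the bond to C7, the computed structure shows an Si3-C7 distance of 2.21 Å. The forecast of 2.33 Å for Si3-C7 is 0.12 Å longer than the calculated value and counts as a hit. Si3-C5 at the transition state, 2.15 Å, is shorter than Si3-C7, 2.21 Å.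

How far have the bonds come? Here bond orders are Wiberg bond orders in the IAO basis and charges are IAO charges, at B3LYP-D3(BJ)/def2-SVP. The two bonds to silicon show a bond order of 0.42 for Si3-C5 at the transition state and a bond order of 0.38 for Si3-C7. Two of the ring bonds show a bond order of 1.40 for C7-C9 and a bond order of 1.50 for C6-C2. Two others show a bond order of 1.25 for C5-C6 and a bond order of 1.40 for C2-C9. Si3-C5 stands at 55% of its change in bond order, and Si3-C7 stands at 56% of its change in bond order. The two forming and breaking bonds have made 56% of their change in bond order on average. As to the position of the saddle point on the path, the blind forecast that the transition state would be central holds: the saddle point is central.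

What do the charges do on the way there? The calculation has Si3 with a charge of 0.65 e at the reactant end of the path, then Si3 with a charge of 0.70 e at the transition state. The carbon that silicon leaves shows C7 with a charge of -0.35 e at the reactant end of the path, then C7 with a charge of -0.23 e at the transition state. The carbon that receives it shows C5 with a charge of -0.03 e at the reactant end of the path, then C5 with a charge of -0.13 e at the transition state.

How high is the climb, and where does the path end? Energies are given in electronic energy at ωB97X-D/def2-TZVP//B3LYP-D3(BJ)/def2-SVP in the gas phase, unless something else is named, and a barrier is counted from the minimum at the reactant end of the path. Between the two ends stands a reaction energy in electronic energy between the minima at the two ends of the path at ωB97X-D/def2-TZVP//B3LYP-D3(BJ)/def2-SVP in the gas phase that comes to 7.7 kcal/mol. Does a surrounding medium move the climb? Going from the gas phase to the SMD (solvation model based on density) continuum model of acetonitrile at B3LYP-D3(BJ)/def2-SVP, in electronic energy, moves the barrier, counted from the reactant at its lowest located minimum, by 0.5 kcal/mol, which counts as about the same. Going from the gas phase to the SMD (solvation model based on density) continuum model of toluene at B3LYP-D3(BJ)/def2-SVP, in electronic energy, moves the barrier, counted from the reactant at its lowest located minimum, by 0.4 kcal/mol, which counts as about the same. That leaves the height itself. Keeping the structures of the saddle point and of the minima on both sides as B3LYP-D3(BJ)/def2-SVP gave them, the barrier in electronic energy above the minimum at the reactant end of the path in the gas phase is 18.0 kcal/mol at B3LYP-D3(BJ)/def2-SVP, 15.0 kcal/mol at M06-2X/6-311+G(d,p), 15.0 kcal/mol at ωB97M-V/def2-TZVP, 17.2 kcal/mol at ωB97X-D/def2-SVP and 16.7 kcal/mol at ωB97X-D/def2-TZVP. The blind forecast of 18.0 kcal/mol for the barrier in electronic energy above the minimum at the reactant end of the path at ωB97X-D/def2-TZVP//B3LYP-D3(BJ)/def2-SVP in the gas phase lies 1.3 kcal/mol over the calculated value and counts as a hit.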